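Two new bonds have to be made in `CC[C:2]#[N+:4][O-:1].C[C:3]#[C:5]C=O>>CC[c:2]1[n:4][o:1][c:3](C)[c:5]1C=O`: C2-C5 and O1-C3. The drawing marks no bond as broken outright; the triple bonds C2-N4 and C5-C3 of the two partners remain as bonds of the new ring, and N4-O1 remains a bond between the same two atoms. As drawn, from left to right, this step is a 1,3-dipolar cycloaddition of a nitrile oxide to an alkyne.

In `CC[C:2]#[N+:4][O-:1]`, C2 carries the ethyl group and is joined by a triple bond to N4, which bears the positive formal charge; N4 is bonded to O1, which bears the negative formal charge. The atoms C2, N4 and O1 form a chain whose two ends are C2 and O1. In `C[C:3]#[C:5]C=O`, C3 carries the methyl group, C5 carries the aldehyde group, and a triple bond joins C3 to C5. The two ends of this triple bond are the atoms that take up C2 and O1. C2 meets C5 and O1 meets C3, so a ring of five atoms closes, running O1, N4, C2, C5, C3 and back to O1. In `CC[c:2]1[n:4][o:1][c:3](C)[c:5]1C=O`, both formal charges are gone, and the ethyl group stands on C2, the aldehyde group on C5 and the methyl group on C3.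

What is open is the energy of this change and the place of the transition state along the path. For all that now comes, unless the sentence names something else, read every energy as electronic energy at B3LYP-D3(BJ)/def2-SVP in the gas phase and every barrier as measured from the complex of the two partners. Likewise, charges are IAO charges and bond orders are Wiberg bond orders in the IAO basis.

Where does the transition state lie along the path? 27% of the stretch of the path in which the bonds change lies before the transition state. How far have the two forming bonds come there? Early or late is judged here by the bond orders: on average the two forming bonds have come 19% of their way at the transition state (early under 40%, late over 60%), which makes it early; the place on the way, in per cent of the stretch, is a second measure. What are the lengths and bond orders of C2-C5 and O1-C3 at that place, and where does the energy stand? 27% into the stretch of the path in which the bonds change, the electronic energy at B3LYP-D3(BJ)/def2-SVP in the gas phase stands at 17.2 kcal/mol above the complex of the two partners; C2-C5 is 2.26 Å long (bond order 0.25), O1-C3 is 2.29 Å long (0.20). How high is the barrier over the complex of the two partners? The calculation gives a 17.2 kcal/mol barrier at B3LYP-D3(BJ)/def2-SVP in the gas phase, in electronic energy, above the complex of the two partners, next to an 18.8 kcal/mol barrier at ωB97M-V/def2-TZVP//B3LYP-D3(BJ)/def2-SVP in the gas phase, in electronic energy, above the complex of the two partners. The path runs in one stage.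

What do C2-C5 and O1-C3 show at a point beyond the transition state? 74% into the stretch of the path in which the bonds change, the electronic energy at B3LYP-D3(BJ)/def2-SVP in the gas phase stands at 22.6 kcal/mol below the complex of the two partners; C2-C5 is 1.69 Å long (bond order 0.93), O1-C3 is 1.78 Å long (0.78). At 74% of that stretch the path is not yet at its end: the energy there lies 52.7 kcal/mol above the minimum at the product end of the path. For the whole step, the computed result is a reaction energy of -75.3 kcal/mol at B3LYP-D3(BJ)/def2-SVP in the gas phase, in electronic energy, between the minima at the two ends of the path.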